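`COC(=O)C[n:2]1[n:6][c:5](C)[o:4][c:3]1=O>>COC(=O)C[N-:2][N+:6]#[C:5]C.O=[C:3]=[O:4]`

`C[Si](C)(C)C[n:2]1[n:6][c:5](C)[o:4][c:3]1=O>>C[Si](C)(C)C[N-:2][N+:6]#[C:5]C.O=[C:3]=[O:4]`

The two reactions drawn here belong to one class: read from left to right, each is a loss of carbon dioxide from a 1,3,4-oxadiazol-2(3H)-one to a nitrile imine.

The single change between the two structures is the group on N2: (methoxycarbonyl)methyl in the (methoxycarbonyl)methyl member, (trimethylsilyl)methyl in the (trimethylsilyl)methyl member. The rest of the drawing is shared. Each reactant is a five-membered ring, running N2, C3, O4, C5, N6 and back to N2. C3 carries the carbonyl oxygen outside the ring, C5 carries a methyl group, and N6 has no substituent. Same bond changes in both reactions: two ring bonds break, C5-O4 and N2-C3, and no new bond forms between atoms that were apart. Those two breaks cut the ring into two fragments. C3-O4 rises to a double bond. C5-N6 is drawn as a triple bond in the product, with a positive formal charge on N6 and a negative one on N2. Where the change sits: directly on N2, an atom that loses a bond. Each group is joined to N2 through its methylene carbon, and the ester carbon or the silicon is bonded to that methylene carbon. Products of each reaction: carbon dioxide, built from C3, O4 and the carbonyl oxygen, and a nitrile imine, with the chain N2, N6, C5, the methyl group still on C5 and the varied group still on N2.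

Which barrier is the lower is said only for gaps over 1.0 kcal/mol; all barriers here come from one level, B3LYP-D3(BJ)/def2-SVP, in the gas phase; the zero of both barriers is the reactant at its lowest located minimum; both kinds of energy rest on the geometries computed at B3LYP-D3(BJ)/def2-SVP, and the harmonic frequencies are computed there too; 298.15 K and 1 atm, ideal gas, are the conditions of the free energies.

In electronic energy, the (methoxycarbonyl)methyl member has a barrier of 53.3 kcal/mol and the (trimethylsilyl)methyl member one of 55.0 kcal/mol: the (methoxycarbonyl)methyl member has the lower one, by 1.7 kcal/mol.

The (methoxycarbonyl)methyl member's barrier stands at 48.6 kcal/mol and the (trimethylsilyl)methyl member's at 50.6 kcal/mol in free energy; the gap is 2.0 kcal/mol, and the lower barrier is the (methoxycarbonyl)methyl member's.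

The (methoxycarbonyl)methyl member's barrier moves by -4.7 kcal/mol from electronic energy to free energy, the (trimethylsilyl)methyl member's by -4.4 kcal/mol; the gap between the two, counted as the (trimethylsilyl)methyl member's barrier less the (methoxycarbonyl)methyl member's, changes from +1.7 kcal/mol to +2.0 kcal/mol, by 0.3 kcal/mol.

For the 86 pairs counted in this class, which 41 reactions make up, the sizes of the moves have these medians: 5.6 kcal/mol for a barrier, 0.5 kcal/mol for a gap; for eight of ten gaps the move is 1.2 kcal/mol or less; where the gap is called in electronic energy, in 29 pairs, the order holds in free energy in 28, turns in none and is too close to call in 1; the count holds this pair too.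

As for a further pair of this class, the gap in electronic energy stands for the gap in free energy, give or take 1.2 kcal/mol in eight cases of ten; a single barrier is another matter: its median move, 5.6 kcal/mol, is at least twice the gap's, 0.5 kcal/mol; how true the harmonic treatment is lies outside these numbers.

For this pair the gap's move is 0.3 kcal/mol: within the 1.2 kcal/mol of eight in ten; the pair's order holds: the (methoxycarbonyl)methyl member has the lower barrier in electronic energy and in free energy.

How often such an estimate holds was counted on some computed cases of the class; for further cases it may hold less often.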